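`C=C/[CH:2]=[N+:5](/C)[CH2-:3].COC[N:8]=[CH2:1]`

Start with the ring of five atoms in which the bonds change, and walk round it with me: C2, N5, C3, C1, N8, and back to C2. Here is the step that closes it: `C=C/[CH:2]=[N+:5](/C)[CH2-:3].COC[N:8]=[CH2:1]>>C=C[C@H:2]1[N:5](C)[CH2:3][CH2:1][N:8]1COC`. The step drawn here, read from left to right, is a 1,3-dipolar cycloaddition of an azomethine ylide to an imine.

Now read the left-hand side. In the ylide, C2 carries the vinyl group and is drawn double to N5. N5 carries a methyl group and the positive charge, and it is joined to C3, a methylene end that bears the negative charge. In the imine, C1 is a methylene end drawn double to N8, and N8 carries the methoxymethyl group. Now read the right-hand side. You find C2 bonded to both N5 and N8, and C3 bonded to C1. So two bonds form: C2-N8 and C3-C1. C2-N5 drops to a single bond, and N8-C1 drops to a single bond too. The transition state you are about to meet is endo: the methoxymethyl group on N8 points to the side of N5, the dipole's middle atom.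

You need two conventions for what comes next. Here the level is B3LYP-D3(BJ)/def2-SVP in the gas phase, energies are told in electronic energy and a barrier is measured from the complex of the two partners, save where something else is named. Charges are IAO charges and bond orders are Wiberg bond orders in the IAO basis.

That leaves you with a drawing and two open questions. Where does the transition state lie? The transition state is reached at 32% of the stretch of the path in which the bonds change. Keep your eye on C2-N8 and C3-C1 at that place: the point at 32% of the stretch of the path in which the bonds change has an electronic energy at B3LYP-D3(BJ)/def2-SVP in the gas phase of 4.0 kcal/mol above the complex of the two partners, with 2.51 Å for C2-N8 (bond order 0.20), 2.09 Å for C3-C1 (0.46). How high is the barrier? The calculation gives a barrier that comes to 4.0 kcal/mol above the complex of the two partners, in electronic energy at B3LYP-D3(BJ)/def2-SVP in the gas phase. Beside that stands a barrier that comes to 4.0 kcal/mol above the complex of the two partners, in electronic energy at ωB97M-V/def2-TZVP//B3LYP-D3(BJ)/def2-SVP in the gas phase. And how far have the two forming bonds come at that point? At the transition state the two forming bonds stand, on average, at 30% of their change in bond order; under 40% counts as early and over 60% as late, so it is early; the per cent of the stretch measures something else, the place on the way.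

Now the second open question. Do the two new bonds change together or one after the other? Along the path C3-C1 changes before C2-N8. You can place each of them on the path: C3-C1 reaches half of its change at 36% of the stretch of the path in which the bonds change, and C2-N8 reaches half of its change at 64% of that stretch. The path has a single stage.

Now look once more at C2-N8 and C3-C1: the point at 97% of the stretch of the path in which the bonds change has an electronic energy at B3LYP-D3(BJ)/def2-SVP in the gas phase of 31.0 kcal/mol below the complex of the two partners, with 1.56 Å for C2-N8 (bond order 0.90), 1.57 Å for C3-C1 (0.96). From the point at 97% of that stretch the energy has 14.6 kcal/mol yet to fall to the minimum at the product end of the path. The whole step comes with a reaction energy that comes to -45.6 kcal/mol between the minima at the two ends of the path, in electronic energy at B3LYP-D3(BJ)/def2-SVP in the gas phase. For steps of this kind the more reliable ωB97M-V/def2-TZVP puts the reaction energy about 8 kcal/mol lower than B3LYP-D3(BJ)/def2-SVP does, which would make it about -54 kcal/mol for this step.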